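Note to self, the bonds to make and break, read off `C[C:6](=[CH2:2])[CH-:7][N+:3]#[C:1]c1ccc(C(F)(F)F)cc1>>C[C:6]1=[CH:7][N:3]=[C:1](c2ccc(C(F)(F)F)cc2)[CH2:2]1`: C1-C2 forms, and that is all the drawing has for new bonds, while every other bonded pair stays bonded. C6-C2 drops to a single bond and C7-C6 rises to a double bond. C1-N3 is drawn triple on the left and double on the right. As drawn, from left to right, this step is a 1,5-electrocyclisation of a C-vinyl nitrile ylide. The left side is drawn with a formal minus charge on C7 and a formal plus charge on N3, and the right side is drawn neutral. The product `C[C:6]1=[CH:7][N:3]=[C:1](c2ccc(C(F)(F)F)cc2)[CH2:2]1` holds a five-membered ring with the nitrogen in it. The methyl group stays on C6, and the aryl ring with its trifluoromethyl group stays on C1.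

Four things to pin down. How high is the barrier of this step? How far does that height move when the kind of energy changes? How far does it move when the level changes on fixed geometries? And where does the step end up?

One saddle point can be quoted as several correct numbers. For these notes, the level is ωB97M-V/def2-TZVP//B3LYP-D3(BJ)/def2-SVP in the gas phase and the energies are given in electronic energy, unless something else is named; a barrier is counted from the reactant at its lowest located minimum. The step from `C=C(C)[CH-][N+]#Cc1ccc(C(F)(F)F)cc1` has a barrier in electronic energy above the reactant at its lowest located minimum at ωB97M-V/def2-TZVP//B3LYP-D3(BJ)/def2-SVP in the gas phase that comes to 10.7 kcal/mol. Everything else gets placed beside that number.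

Now the kinds of energy, one rung at a time. The opening rung of the ladder gives a barrier in electronic energy with zero-point energy above the reactant at its lowest located minimum at ωB97M-V/def2-TZVP//B3LYP-D3(BJ)/def2-SVP in the gas phase that comes to 10.3 kcal/mol. Next comes a barrier in enthalpy above the reactant at its lowest located minimum at ωB97M-V/def2-TZVP//B3LYP-D3(BJ)/def2-SVP in the gas phase that comes to 9.8 kcal/mol. The rung after that gives a barrier in free energy (harmonic, 1 atm) above the reactant at its lowest located minimum at ωB97M-V/def2-TZVP//B3LYP-D3(BJ)/def2-SVP in the gas phase that comes to 11.3 kcal/mol. The treatment of low modes after Grimme gives each vibration an entropy between that of a harmonic oscillator and that of a free rotor, the softer the vibration the closer to the rotor, while zero-point energy and enthalpy stay harmonic. With that treatment the same saddle point stands at a barrier in free energy (low modes after Grimme, 1 atm) above the reactant at its lowest located minimum at ωB97M-V/def2-TZVP//B3LYP-D3(BJ)/def2-SVP in the gas phase that comes to 10.9 kcal/mol. The standard state is the final rung. There the harmonic entry becomes a barrier in free energy (harmonic, 1 M) above the reactant at its lowest located minimum at ωB97M-V/def2-TZVP//B3LYP-D3(BJ)/def2-SVP in the gas phase that comes to 11.3 kcal/mol. The low-mode entry becomes a barrier in free energy (low modes after Grimme, 1 M) above the reactant at its lowest located minimum at ωB97M-V/def2-TZVP//B3LYP-D3(BJ)/def2-SVP in the gas phase that comes to 10.9 kcal/mol. I keep one comparison for the geometry's own level too: going from electronic energy to free energy (harmonic, 1 atm) at B3LYP-D3(BJ)/def2-SVP in the gas phase moves the barrier, counted from the reactant at its lowest located minimum, by 0.6 kcal/mol, which counts as about the same.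

Now hold the geometries still and swap the level. On the geometries optimised at B3LYP-D3(BJ)/def2-SVP, the saddle point's and those of the minima on both sides, the barrier in electronic energy above the reactant at its lowest located minimum in the gas phase comes to 12.6 kcal/mol at B3LYP-D3(BJ)/def2-SVP, 12.2 kcal/mol at B3LYP-D3(BJ)/def2-TZVP, 11.9 kcal/mol at PBE0-D3(BJ)/def2-SVP and 10.7 kcal/mol at ωB97M-V/def2-TZVP. Taking the geometry's own level as the reference, going from B3LYP-D3(BJ)/def2-SVP to B3LYP-D3(BJ)/def2-TZVP//B3LYP-D3(BJ)/def2-SVP, in electronic energy in the gas phase, moves the barrier, counted from the reactant at its lowest located minimum, by 0.4 kcal/mol, which counts as about the same. For the other functional, going from B3LYP-D3(BJ)/def2-SVP to PBE0-D3(BJ)/def2-SVP//B3LYP-D3(BJ)/def2-SVP, in electronic energy in the gas phase, moves the barrier, counted from the reactant at its lowest located minimum, by 0.7 kcal/mol, which counts as about the same.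

Last question, the end of the path. The step shows a reaction energy in electronic energy between the minima at the two ends of the path at B3LYP-D3(BJ)/def2-SVP in the gas phase that comes to -45.0 kcal/mol. It also shows a reaction energy in electronic energy between the minima at the two ends of the path at ωB97M-V/def2-TZVP//B3LYP-D3(BJ)/def2-SVP in the gas phase that comes to -52.2 kcal/mol.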